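The molecule is a secondary alcohol whose carbinol carbon bears a methyl group and an alkyne, and the far alkyne carbon carries a hydroxyl group of its own. The product is an allene that ends in a carbon with two hydroxyl groups. The labelled reaction is `C[CH:1]([C:5]#[C:8]O)[OH:6]>>C[CH:1]=[C:5]=[C:8](O)[OH:6]`. O6-C8 forms and C1-O6 breaks, and the reacting atoms make a ring of four atoms at the transition state.

The Wiberg bond orders (IAO basis, at B3LYP-D3(BJ)/def2-SVP) of the bonds that change, each at the reactant end of the path, at the transition state and at the product end: O6-C8 0.03, 0.55, 1.02; C1-O6 0.95, 0.55, 0.03; C8-C5 2.68, 1.98, 1.77; C1-C5 1.03, 1.20, 1.94. Over the bonds that form or break (O6-C8 and C1-O6), and not over those that only change their order, the synchronicity at the transition state comes to 0.91; at 1 all of them would have gone through the same share of their change in bond order. The transition state has a single imaginary frequency of 554i cm-1; of the stretching of the two forming and breaking bonds in that mode C1-O6 makes up the largest share, 53%.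

The IAO charges on the labelled atoms, at B3LYP-D3(BJ)/def2-SVP, in e, again at the reactant end of the path, the transition state and the product end: C8 0.13, 0.26, 0.33; C5 -0.17, -0.38, -0.11; C1 0.11, 0.15, -0.12; O6 -0.54, -0.51, -0.49. C5 is the alkyne carbon joined to the carbinol carbon, and in the product it is the middle carbon of the allene; in the calculation, C5 is more negative at the transition state than at either end of the path: by 0.21 e than at the reactant end, by 0.27 e than at the product end. C8 is the alkyne carbon that holds the hydroxyl group in the reactant, and in the product it holds two of them; here the largest shift toward positive charge among the labelled atoms on the way to the transition state is C8's: 0.13 e. Added up over the changing bonds that end at one atom, the Wiberg orders at the reactant end of the path, at the transition state and at the product end come to: C5 (C8-C5 and C1-C5): 3.71, 3.18, 3.71, lowest at the transition state; C8 (O6-C8 and C8-C5): 2.71, 2.53, 2.79, lowest at the transition state. Lowest at the transition state, by 0.10 or more against both ends, in 95, neither lowest nor highest by that much in 5, highest in 0: that is how the sum of the orders of an atom's changing bonds stands in every 100 labelled atoms, in the steps computed for this set as this one was, that have two or more such bonds and are more negative at the transition state than at either end of the path; C5 is among the 95 with the lowest sum at the transition state.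

For the passage of the hydroxyl oxygen O6 across the four-atom ring the calculation gives a 54.6 kcal/mol barrier in electronic energy above the minimum at the reactant end of the path at ωB97M-V/def2-TZVP//B3LYP-D3(BJ)/def2-SVP in the gas phase.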